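In `CN=[C:5]=[N:8]C1OCCO1.C[C:9](=[O:4])[OH:6]>>C/N=[C:5](/[NH:8]C1OCCO1)[O:4][C:9](C)=[O:6]`, the bonds to be made are N8-H6 and C5-O4, and the bond to be broken is O6-H6. As drawn, from left to right, this step is an addition of a carboxylic acid to a carbodiimide over a ring of six, giving the O-acylisourea. Two molecules stand on the left. The first, `CN=[C:5]=[N:8]C1OCCO1`, has C5 as its central carbon, doubly bonded to two nitrogens: one nitrogen carries a methyl group, and the other, N8, carries a carbon of a ring. That ring has five atoms, three carbons and two oxygens, and its point of attachment is the carbon between the two oxygens. The second molecule is acetic acid, `C[C:9](=[O:4])[OH:6]`, in which C9 carries a methyl group, the doubly bonded O4 and the hydroxyl oxygen O6, and O6 bears H6. The right side holds one molecule, `C/N=[C:5](/[NH:8]C1OCCO1)[O:4][C:9](C)=[O:6]`. In it, N8-C5 drops to a single bond, and N8 has three neighbours: the former H6, C5 and the ring carbon. O4-C9 drops to a single bond, C9-O6 rises to a double bond, and O4 bridges C5 and C9. C5 has three neighbours on this side: N8, O4 and, through a double bond, the nitrogen bearing the methyl group. The drawing shows no formal charge on any atom on either side. Each reaction energy is taken between the separate, relaxed molecules of the two sides; electronic energies in the gas phase are used throughout; the geometries come from B3LYP-D3(BJ)/def2-SVP and stay the same at both levels. For this step the calculation gives a reaction energy of -19.9 kcal/mol at B3LYP-D3(BJ)/def2-SVP and of -13.0 kcal/mol at B3LYP-D3(BJ)/def2-TZVP; that is a shift of +6.9 kcal/mol. For this class (49 counted steps), the same change of level shifts the reaction energy by +6.5 kcal/mol in the median, by +6.1 kcal/mol to +7.3 kcal/mol in eight of ten; this step, one of those counted, lies inside that span. As to a further step of the class, the reaction energy at B3LYP-D3(BJ)/def2-TZVP is estimated as the one at B3LYP-D3(BJ)/def2-SVP plus 6.5 kcal/mol, give or take 0.8 kcal/mol, as far as that span reaches from the median; that margin is on the change of level alone. On this step: -19.9 kcal/mol plus 6.5 kcal/mol gives -13.4 kcal/mol; at B3LYP-D3(BJ)/def2-TZVP the calculation gives -13.0 kcal/mol; the difference, 0.4 kcal/mol, is inside the margin.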